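`CO[C-:8]([CH:9]=[CH2:1])[N+:2]#[C:3]C>>CO[C:8]1=[CH:9][CH2:1][C:3](C)=[N:2]1`

`C[C:3]#[N+:2][C-:8](c1ccccc1)[CH:9]=[CH2:1]>>C[C:3]1=[N:2][C:8](c2ccccc2)=[CH:9][CH2:1]1`

The pair shown is made of two reactions of a single class: from left to right as drawn, a 1,5-electrocyclisation of a C-vinyl nitrile ylide each time.

The single change between the two reactions is the group on C8: the methoxy member carries a methoxy group there, bound through its oxygen atom, and the phenyl member a phenyl group, bound through a ring carbon. On the left-hand side of each member stands an open chain: C9 and C1 form a vinyl unit on C8, C8 bears a formal negative charge, N2 bears a formal positive charge, and N2 is triply bonded to C3. On the right-hand side stands a neutral five-membered ring of four carbon atoms and one nitrogen atom. The bond that the right-hand side has and the left-hand side has not is C3-C1, which closes the ring. C9-C1 drops to a single bond, C8-C9 rises to a double bond, and the triple bond C3-N2 is a double bond on the right-hand side. No bond between two atoms is gone entirely; the formal charges on C8 and N2 are gone. The changed group stands on an atom whose bonds change, on both sides: on the left-hand side on the charged C8, next to N2 and C9, and on the right-hand side on the ring atom C8, between N2 and C9.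

The four reaction energies are electronic energies, computed for the gas phase; the structures of reactants and products were optimised once, at B3LYP-D3(BJ)/def2-SVP, and both levels use them; either member's reaction energy is a difference between the reactant and the product, each at its lowest located minimum: right-hand side less left-hand side; two reaction energies within 1.0 kcal/mol of each other are too close to call; otherwise the more negative one is named as the lower. At B3LYP/def2-SVP the methoxy member shows a reaction energy of -44.9 kcal/mol, the phenyl member one of -42.6 kcal/mol; the difference comes to 2.3 kcal/mol, and the lower value belongs to the methoxy member. The methoxy member has a reaction energy of -45.8 kcal/mol at B3LYP-D3(BJ)/def2-SVP, the phenyl member one of -43.0 kcal/mol: the methoxy member is lower in reaction energy by 2.8 kcal/mol. The difference, the phenyl member's reaction energy less the methoxy member's, is itself a reaction energy: that of a formal exchange, the phenyl member's reaction run forwards and the methoxy member's run backwards. On going from B3LYP/def2-SVP to B3LYP-D3(BJ)/def2-SVP the reaction energy of the methoxy member shifts by -0.9 kcal/mol, the one of the phenyl member by -0.4 kcal/mol; the difference reads +2.3 kcal/mol at B3LYP/def2-SVP and +2.8 kcal/mol at B3LYP-D3(BJ)/def2-SVP and so changes by 0.5 kcal/mol. In this class, where 112 pairs of 98 reactions are counted, one reaction energy shifts by 0.9 kcal/mol and a pair's difference by 0.5 kcal/mol (median sizes); in eight pairs out of ten the difference changes by 1.0 kcal/mol at most; a lower member is named at B3LYP/def2-SVP in 85 pairs; at B3LYP-D3(BJ)/def2-SVP that member stays lower in 77, gives way in none, and the call is too close in 8; that count includes this pair. If the pair is a new one of this class, the difference at B3LYP/def2-SVP serves as the estimate at B3LYP-D3(BJ)/def2-SVP, to within 1.0 kcal/mol eight times out of ten; of the 85 ranked pairs the ranking survives in 77; the 0.5 kcal/mol of a difference compares with 0.9 kcal/mol for a reaction energy on its own: larger, though not double; the 1.0 kcal/mol reflects how the differences scatter, not how accurate either level is. Carried over unchanged, this pair's difference would be off by 0.5 kcal/mol, within the 1.0 kcal/mol allowed; and the methoxy member keeps the lower reaction energy from B3LYP/def2-SVP to B3LYP-D3(BJ)/def2-SVP.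

How often such an estimate holds was counted on some computed cases of the class; for further cases it may hold less often.

On the same geometries the more reliable ωB97M-V/def2-TZVP gives reaction energies of -54.4 kcal/mol for the methoxy member and -52.1 kcal/mol for the phenyl member.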